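What sits on the reacting atoms of `Fc1cccc([C:9]([CH:8]=[CH2:1])=[N+:4]=[N-:6])c1`? C9 carries three groups: the vinyl group through C8, the diazo group through N4, and a phenyl ring with a fluorine meta to C9. It bears no hydrogen. C8 bears one hydrogen, and C1, the methylene end of the vinyl group, bears two. N4 carries the formal positive charge. N6, the terminal nitrogen, carries the formal negative charge and is bonded to N4 alone.

Which two structures does the arrow join? The step as drawn is `Fc1cccc([C:9]([CH:8]=[CH2:1])=[N+:4]=[N-:6])c1>>Fc1cccc([C:9]2=[CH:8][CH2:1][N:6]=[N:4]2)c1`.

As drawn, from left to right, this step is a 1,5-electrocyclisation of a vinyldiazo compound to a 3H-pyrazole.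

Which atoms gain a new partner? The atoms C1, C8, C9, N4 and N6 make up an open chain in the reactant, with C1 at one end and N6 at the other. The C1-N6 bond forms, and it is the one new bond of the step.

What becomes of the bonds along the chain? C1-C8 drops to a single bond. C8-C9 rises to a double bond. C9 is drawn with a double bond to N4 on the left and a single bond to N4 on the right. In both drawings a double bond joins N4 and N6.

What is new in the product `Fc1cccc([C:9]2=[CH:8][CH2:1][N:6]=[N:4]2)c1`? It holds a five-membered ring. C1 is now a saturated methylene carbon between C8 and N6, and it keeps its two hydrogens. C8 keeps its hydrogen as a ring alkene carbon. C9 holds the fluorinated phenyl ring. Both nitrogens are neutral as drawn.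

B3LYP-D3(BJ)/def2-SVP, gas phase, for energies, geometries and harmonic frequencies alike; in this class one molecule passes through the saddle point, and both barriers count from the reactant at its lowest located minimum. Zero-point energy is what a molecule's vibrations keep at absolute zero; a barrier takes in its change from starting point to saddle point. A correction of -0.8 kcal/mol leads from 23.9 kcal/mol in electronic energy to 23.1 kcal/mol with zero-point energy. Over 57 counted reactions of the class: a median of -1.0 kcal/mol, -1.2 kcal/mol to -0.8 kcal/mol for four in five. A margin of 0.2 kcal/mol around the electronic barrier less 1.0 kcal/mol took in at least four in five of these reactions: keep it for a further reaction. For this reaction the median correction gives 22.9 kcal/mol, the computed barrier 23.1 kcal/mol: a gap of 0.2 kcal/mol, inside the margin.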